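I start with the ring of six reacting atoms, and with the reaction that holds it: `C/[CH:2]=[CH:9]/[CH:3]=[CH2:6].c1cc(C[CH:4]=[O:8])co1>>C[C@@H:2]1[CH:9]=[CH:3][CH2:6][C@@H:4](Cc2ccoc2)[O:8]1`. I name the six in order around the ring: C2, C9, C3, C6, C4, O8. As drawn, from left to right, this step is a hetero-Diels-Alder reaction of a diene with a heterodienophile. The diene `[CH2:6]=[CH:3]/[CH:9]=[CH:2]/C` brings C2, C9, C3 and C6. The partner `[O:8]=[CH:4]Cc1ccoc1` brings C4 and O8.

Now I read the bonds. In the diene, C9-C2 and C6-C3 are drawn double, and C3-C9 is drawn single. In the partner, C4-O8 is drawn double. Two bonds form: C6-C4 and C2-O8. I commit to the rest of the drawing. C3-C9 rises to a double bond. C9-C2 drops to a single bond. C6-C3 drops to a single bond. C4-O8 drops to a single bond.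

That gives me the product `C[C@@H:2]1[CH:9]=[CH:3][CH2:6][C@@H:4](Cc2ccoc2)[O:8]1`. Its ring has six members, five carbons and one oxygen. The methyl group stays on C2. The side chain with the five-membered oxygen ring stays on C4. The transition state of this step is exo.

So I have one saddle point between these structures. What do I mean when I say its barrier? How high does it stand? Does the number stay put when the structures stay and the method changes? And where does the step end?

I fix my terms before I quote anything: what follows is electronic energy at ωB97M-V/def2-TZVP on geometries from B3LYP-D3(BJ)/def2-SVP in the gas phase, with each barrier counted from the separated molecules, wherever nothing else is named. For this saddle point, the calculation arrives at a 22.0 kcal/mol barrier in electronic energy above the separated molecules at ωB97M-V/def2-TZVP//B3LYP-D3(BJ)/def2-SVP in the gas phase.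

That is one number. Next I hold the structures still and change the method alone. Keeping the structures of the saddle point and of the minima on both sides as B3LYP-D3(BJ)/def2-SVP gave them, the barrier in electronic energy above the separated molecules in the gas phase is 17.1 kcal/mol at B3LYP-D3(BJ)/def2-SVP, 15.9 kcal/mol at B3LYP-D3(BJ)/6-31G(d), 22.6 kcal/mol at M06-2X/def2-TZVP, 15.2 kcal/mol at PBE0-D3(BJ)/def2-SVP and 22.0 kcal/mol at ωB97M-V/def2-TZVP.

I want each shift on its own, measured from the level that made the geometry. In electronic energy in the gas phase, the change from B3LYP-D3(BJ)/def2-SVP to B3LYP-D3(BJ)/6-31G(d)//B3LYP-D3(BJ)/def2-SVP lowers the barrier, counted from the separated molecules, by 1.2 kcal/mol. Then, in electronic energy in the gas phase, the change from B3LYP-D3(BJ)/def2-SVP to M06-2X/def2-TZVP//B3LYP-D3(BJ)/def2-SVP raises the barrier, counted from the separated molecules, by 5.5 kcal/mol. And then, in electronic energy in the gas phase, the change from B3LYP-D3(BJ)/def2-SVP to PBE0-D3(BJ)/def2-SVP//B3LYP-D3(BJ)/def2-SVP lowers the barrier, counted from the separated molecules, by 1.9 kcal/mol.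

One question is left, the end of the path. The step comes to a -22.6 kcal/mol reaction energy in electronic energy between the minima at the two ends of the path at B3LYP-D3(BJ)/def2-SVP in the gas phase. The path closes with a -25.1 kcal/mol reaction energy in electronic energy between the minima at the two ends of the path at ωB97M-V/def2-TZVP//B3LYP-D3(BJ)/def2-SVP in the gas phase.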